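In `c1cc(C[S:6][O:4][CH2:9][C:8]#[CH:5])co1>>c1cc(C[S@:6]([CH:5]=[C:8]=[CH2:9])=[O:4])co1`, C5-S6 has to be made and C9-O4 has to be broken. The step drawn here, read from left to right, is a [2,3]-sigmatropic rearrangement of a propargylic sulfenate to an allenyl sulfoxide. On the left, S6 is a divalent sulfur with two neighbours: O4 and a methylene carbon that links it to a furan ring, a five-membered ring with one oxygen, at a ring carbon once removed from that oxygen. O4 carries the propargylic chain through C9, a methylene carbon bonded to C8. C8 is triply bonded to C5, the terminal carbon of the chain, which bears one hydrogen. On the right stands the sulfoxide, in which S6 has three neighbours: the furylmethyl methylene carbon, O4 and C5. O4 is a terminal oxygen, and O4-S6 rises to a double bond. C5, with its one hydrogen, is now the end of the allene that is bonded to sulfur. C5-C8, drawn triple on the left, is drawn double on the right. C8-C9 rises to a double bond, and C9 is a methylene terminus with two hydrogens and C8 as its one carbon neighbour. S6 is drawn on the right as a stereocentre with a defined configuration. Each reaction energy is taken between the reactant and the product, each at its lowest located minimum; the energies are electronic, in the gas phase; one set of geometries, optimised at B3LYP-D3(BJ)/def2-SVP, serves both levels. This step's reaction energy reads -1.9 kcal/mol at M06-2X/def2-TZVP and -4.4 kcal/mol at ωB97M-V/def2-TZVP: a shift of -2.5 kcal/mol. In this class, with 138 steps counted, the median shift is -2.6 kcal/mol, with eight of ten between -3.4 kcal/mol and -1.9 kcal/mol; this step, one of those counted, lies inside that span. As to a further step of the class, take 2.6 kcal/mol off the value at M06-2X/def2-TZVP, and the result estimates that step's reaction energy at ωB97M-V/def2-TZVP; 0.8 kcal/mol is the margin, as far as that span reaches from the median; what the margin covers is the shift's spread among the counted steps, not the error of either level. Applied to this step, the rule turns -1.9 kcal/mol into -4.5 kcal/mol (less 2.6 kcal/mol); the value computed at ωB97M-V/def2-TZVP is -4.4 kcal/mol, a gap of 0.1 kcal/mol, inside the margin; taken over unchanged, the value at M06-2X/def2-TZVP would lie 2.5 kcal/mol from the one at ωB97M-V/def2-TZVP.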